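Student: When this bicyclic lactone opens to an epoxide with a ketene arm, what moves, and how high is the climb?

Start with what the drawing shows. The reactant is `C[C@@:3]12C[O:6][C:7](=O)[C@@H:2]1C2`. C3 has no hydrogen: it bears a methyl group, a ring methylene that leads on to O6, the methylene of the three-membered ring, and C2. C2 carries one hydrogen and sits next to the carbonyl carbon C7. O6 is the ring oxygen of the lactone, bonded to C7 on one side and to that methylene on the other. The three-membered carbon ring and the five-membered lactone ring share the edge C3-C2. The product is `C[C@@:3]1(C[CH:2]=[C:7]=O)C[O:6]1`. To get there, C3-C2 breaks, C7-O6 breaks, and C3-O6 forms, which closes a three-membered ring of C3, O6 and the methylene between them. C2-C7 rises to a double bond, so C2, C7 and the carbonyl oxygen become the ketene end of the side chain. At the transition state the reacting atoms C3, C2, C7 and O6 form a ring of four atoms.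

What would one expect from the structures alone? A forecaster reasoned that the shared edge of the small carbon ring is the weakest link and should move first. It reasoned that stretching this bond would put positive character on C3, supported by the methyl group and the neighbouring ring carbon, and that negative character on C2 would spread onto the ester carbonyl. Only then, the forecaster thought, would O6 have cause to swing toward C3, and the acyl-oxygen bond should let go as the new bond to oxygen closes. The forecaster therefore pictured two stages through a single transition state, and it expected the carbon-carbon cleavage to come clearly ahead of the acyl-oxygen cleavage. The forecaster judged the ketene and the epoxide to be costly groups, so the product side should lie above the reactant and the transition state should be late. For the barrier, the forecaster argued that cutting a carbon-carbon bond and an acyl-oxygen bond with no catalyst should be demanding, and it guessed a value on those grounds.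

Now walk along the computed path. Two conventions come before any number: energies are given in electronic energy at B3LYP-D3(BJ)/def2-SVP in the gas phase, unless something else is named, and a barrier is counted from the minimum at the reactant end of the path; the charges are IAO charges and the bond orders are of Wiberg's kind, in the IAO basis.

Look at the three bonds at the reactant end of the stretch. 2% into the stretch of the path in which the bonds change, the electronic energy at B3LYP-D3(BJ)/def2-SVP in the gas phase stands at 30.7 kcal/mol above the minimum at the reactant end of the path; C3-O6 is 2.32 Å long (bond order 0.02), C3-C2 is 1.78 Å long (0.79), C7-O6 is 1.37 Å long (1.01).

The next thing to ask is where the top lies. The transition state comes at 56% of the stretch of the path in which the bonds change. In the calculation the climb is a barrier in electronic energy above the minimum at the reactant end of the path at B3LYP-D3(BJ)/def2-SVP in the gas phase that comes to 75.3 kcal/mol. A second level on the same geometry gives a barrier in electronic energy above the minimum at the reactant end of the path at ωB97M-V/def2-TZVP//B3LYP-D3(BJ)/def2-SVP in the gas phase that comes to 79.4 kcal/mol. Against that height, the blind forecast of 45.0 kcal/mol for the barrier in electronic energy above the minimum at the reactant end of the path at B3LYP-D3(BJ)/def2-SVP in the gas phase was 30.3 kcal/mol too low.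

On the place of the saddle point, the blind forecast that the transition state would be late does not hold: judged by how far the bond changes have come, the transition state is central.

Then go to the product end and look at the same three bonds again. 100% into the stretch of the path in which the bonds change, the electronic energy at B3LYP-D3(BJ)/def2-SVP in the gas phase stands at 44.1 kcal/mol above the minimum at the reactant end of the path; C3-O6 is 1.44 Å long (bond order 0.89), C3-C2 is 2.43 Å long (0.00), C7-O6 is 2.08 Å long (0.16).

Which of the two bonds at C3 goes when? As for these two, along the path C3-C2 changes before C3-O6. The blind forecast that the path would run in two stages does not hold: along the path the bonds change in one stage. That leaves the two bonds that break: the forecast that C3-C2 would change before C7-O6 along the path has the numbers leaning its way: the bond orders at both ends of the stretch put C3-C2 ahead, though it does not lead by enough on every measure for a firm call.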